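What can be said about this barrier before anything is computed for this molecule? Start with the drawings. The reactant is `CCC[C@@](C)(N)OC`, with labels `C[O:3][C@:6](C)(N)[CH2:8][CH2:4]C`. C6 is the carbon that carries the methoxy oxygen O3, an amino group, a methyl group and the chain that starts at C8. C8 is a methylene joined to C6 on one side and to the next methylene, C4, on the other. The product is `CC[C@@](C)(N)COC`, with labels `C[O:3][CH2:8][C@:6](C)(N)[CH2:4]C`. There O3 sits on C8, and C4 with its methyl end is attached straight to C6.

So the methoxy group and the ethyl group have swapped places across the link from C6 to C8, which itself stays intact. Read bond by bond, C6-O3 breaks and C8-O3 forms, while C8-C4 breaks and C6-C4 forms. Two bonds form and two break, and the reacting atoms make a ring of four atoms at the transition state. No hydrogen moves, and the count of atoms on each carbon stays as it was.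

How high is the climb for such a double shift? On conventions: the level is ωB97M-V/def2-TZVP//B3LYP-D3(BJ)/def2-SVP in the gas phase and the energies are given in electronic energy, unless something else is named; a barrier is counted from the minimum at the reactant end of the path. For this molecule the path over the saddle point has a 93.0 kcal/mol barrier in electronic energy above the minimum at the reactant end of the path at ωB97M-V/def2-TZVP//B3LYP-D3(BJ)/def2-SVP in the gas phase. The two ends of the path are separated by a reaction energy of 3.3 kcal/mol in electronic energy between the minima at the two ends of the path at ωB97M-V/def2-TZVP//B3LYP-D3(BJ)/def2-SVP in the gas phase.

Now step back and ask what a chemist with only a stock of related cases to hand has to go on. What do the members share?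

What makes these reactions one class: C6-C4 and C8-O3 form, and C8-C4 and C6-O3 break; one reactant molecule; the RGD1 data set, computed anew at B3LYP-D3(BJ)/def2-SVP. Nothing else is shared by rule. The numbers of the class are counted over the 57 reactions of this class from the RGD1 data set that we have computed anew, each with a path of our own that joins its two ends.

The anchor taken from that stock is a median barrier of the class of 86.7 kcal/mol in electronic energy above the minimum at the reactant end of the path. Toward the bottom of the spread lies a 10th-percentile barrier of the class of 81.9 kcal/mol. The calculations on the group also yield a median reaction energy of the class of -4.1 kcal/mol in electronic energy.

How close does that stock come to our molecule when our molecule is kept out of the count? Here the class card's estimate of 86.6 kcal/mol for the barrier in electronic energy above the minimum at the reactant end of the path at ωB97M-V/def2-TZVP//B3LYP-D3(BJ)/def2-SVP in the gas phase, made without this reaction, came out 6.4 kcal/mol too low. As a yardstick for such misses, the same procedure has a mean absolute error of 4.1 kcal/mol for the card's own estimate of the barrier in electronic energy (the median of the other members), each member left out in turn.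

The same game can be played with the geometry of the four-atom ring. How long are the bonds to oxygen at the saddle points of the group? The calculations return a median C6-O3 length of 2.18 Å at the transition states of the class and a median C8-O3 length of 2.38 Å. For the breaking carbon-carbon bond there is a 10th-percentile C8-C4 length of 2.06 Å.

Carried over to this reaction, the class card's estimate of 2.17 Å for C6-O3 at the transition state, made without this reaction, came out 0.22 Å too short, and the class card's estimate of 2.39 Å for C8-O3 at the transition state, made without this reaction, came out 0.39 Å too long. For the two carbon-carbon distances, the class card's estimate of 2.23 Å for C8-C4 at the transition state, made without this reaction, came out 0.18 Å too long, and the class card's estimate of 2.15 Å for C6-C4 at the transition state, made without this reaction, came out 0.11 Å too short. The optimised saddle point of this reaction itself has C6-C4 at 2.26 Å and C8-O3 at 2.00 Å and C8-C4 at 2.05 Å and C6-O3 at 2.39 Å at the transition state.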